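In `[CH2:6]=[N+:7]=[N-:2]`, the carbon C6 carries two hydrogens and no other group; it is joined by a double bond to N7, which bears a formal positive charge, and the terminal atom N2 bears a formal negative charge. In `COc1cccc(C[C:5]#[CH:1])c1`, the terminal alkyne carbon C1 carries one hydrogen, while C5, the other end of the triple bond, carries a methylene group that links it to a benzene ring, and a methoxy group stands meta to that methylene on the ring. The product drawn is `COc1cccc(C[C:5]2=[CH:1][N:2]=[N:7][CH2:6]2)c1`. As drawn, from left to right, this step is a 1,3-dipolar cycloaddition of a diazo compound to an alkyne.

Two bonds are new on the product side: C6-C5 and N2-C1. They close a ring of five atoms, in which C5 is bonded to C1 and C6, and N2 is bonded to C1 and N7. No connection between atoms is gone. C6-N7 drops to a single bond, leaving C6 as a ring methylene carbon with its two hydrogens. The triple bond C5-C1 is drawn as a double bond in the ring, with the hydrogen on C1 and the methylene group on C5. N7 and N2 are drawn with a double bond between them in the ring, and the product bears no formal charges.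

The energies are electronic, in the gas phase; reaction energies are differences between the separate, relaxed molecules of the two sides; one set of geometries, optimised at B3LYP-D3(BJ)/def2-SVP, serves both levels. From B3LYP/def2-SVP to B3LYP-D3(BJ)/def2-SVP this step's reaction energy goes from -50.4 kcal/mol to -56.2 kcal/mol; that is a shift of -5.8 kcal/mol. Among the 479 steps counted for this class, the shift has a median of -7.3 kcal/mol, eight of ten from -9.5 kcal/mol to -5.5 kcal/mol; among those counted, this step lies inside that span. Given a further step of the class, its reaction energy at B3LYP/def2-SVP less 7.3 kcal/mol stands for the one at B3LYP-D3(BJ)/def2-SVP, allowing 2.2 kcal/mol, as far as that span reaches from the median; the margin tells how well the one level can stand in for the other in this class, not how accurate either is. On this step: -50.4 kcal/mol less 7.3 kcal/mol gives -57.7 kcal/mol; at B3LYP-D3(BJ)/def2-SVP the calculation gives -56.2 kcal/mol; the difference, 1.5 kcal/mol, is inside the margin.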